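`CC(=O)[N-:3][N+:4](C)=[CH2:2].Brc1ccc([C:1]#[CH:7])cc1`

I look at the groups first. N3 carries an acetyl group and the formal negative charge. N4 carries a methyl group and the formal positive charge, and C2 is a bare methylene end double-bonded to N4. C1 carries the bromine-bearing aryl ring, and C7 is the alkyne end with its one hydrogen. The step as drawn is `CC(=O)[N-:3][N+:4](C)=[CH2:2].Brc1ccc([C:1]#[CH:7])cc1>>CC(=O)[N:3]1[N:4](C)[CH2:2][C:1](c2ccc(Br)cc2)=[CH:7]1`.

As drawn, from left to right, this step is a 1,3-dipolar cycloaddition of an azomethine imine to an alkyne.

Two bonds form, C2-C1 and N3-C7. C2-N4 drops to a single bond. The product has a five-membered ring.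

A blind forecaster would reason from these structures alone. The forecaster reasoned that the acetyl group should pull charge from N3 into its carbonyl. It reasoned that this should raise the barrier. The forecaster thought the bromine-bearing ring should polarize the alkyne and help C2 attack C1. It judged the unactivated alkyne a modest partner. It guessed a barrier from these points. The forecaster reasoned that the energy gain should come from two new sigma bonds and from a triple bond becoming a double bond. It expected conjugation across N3, the new double bond and the aryl ring to add to that. It expected the delocalization of the dipole to be given up. It guessed a reaction energy from this balance.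

Now I need a number. The setting, unless another is named: electronic energy, ωB97M-V/def2-TZVP//B3LYP-D3(BJ)/def2-SVP, the gas phase, with a barrier measured from the separated molecules. The saddle point stands at a barrier of 13.0 kcal/mol above the separated molecules, in electronic energy at ωB97M-V/def2-TZVP//B3LYP-D3(BJ)/def2-SVP in the gas phase. The blind forecast of 17.0 kcal/mol for the barrier in electronic energy above the separated molecules at ωB97M-V/def2-TZVP//B3LYP-D3(BJ)/def2-SVP in the gas phase came out 4.0 kcal/mol too high.

I go through the kinds of energy in turn. Zero-point energy comes first, and I get a barrier of 13.8 kcal/mol above the separated molecules, in electronic energy with zero-point energy at ωB97M-V/def2-TZVP//B3LYP-D3(BJ)/def2-SVP in the gas phase. Enthalpy comes next, with a barrier of 13.6 kcal/mol above the separated molecules, in enthalpy at ωB97M-V/def2-TZVP//B3LYP-D3(BJ)/def2-SVP in the gas phase. Going from electronic energy to enthalpy at B3LYP-D3(BJ)/def2-SVP in the gas phase moves the barrier, counted from the separated molecules, by 0.6 kcal/mol: the two values count as about the same.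

The free energy of activation is the gap in free energy between the saddle point and the separated molecules, at a chosen temperature and standard state. The harmonic treatment gives a barrier of 25.9 kcal/mol above the separated molecules, in free energy (harmonic, 1 atm) at ωB97M-V/def2-TZVP//B3LYP-D3(BJ)/def2-SVP in the gas phase. Going from electronic energy to free energy (harmonic, 1 atm) at B3LYP-D3(BJ)/def2-SVP in the gas phase raises the barrier, counted from the separated molecules, by 12.9 kcal/mol. I change the treatment of the low modes and reach a barrier of 27.1 kcal/mol above the separated molecules, in free energy (low modes after Grimme, 1 atm) at ωB97M-V/def2-TZVP//B3LYP-D3(BJ)/def2-SVP in the gas phase.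

The standard state is the last choice. Harmonic modes there give a barrier of 24.0 kcal/mol above the separated molecules, in free energy (harmonic, 1 M) at ωB97M-V/def2-TZVP//B3LYP-D3(BJ)/def2-SVP in the gas phase. The Grimme treatment there gives a barrier of 25.2 kcal/mol above the separated molecules, in free energy (low modes after Grimme, 1 M) at ωB97M-V/def2-TZVP//B3LYP-D3(BJ)/def2-SVP in the gas phase.

Now I turn to where the step leads. The step shows a reaction energy that comes to -60.7 kcal/mol between the minima at the two ends of the path, in electronic energy at ωB97M-V/def2-TZVP//B3LYP-D3(BJ)/def2-SVP in the gas phase. The path has a reaction energy that comes to -61.6 kcal/mol between the minima at the two ends of the path, in electronic energy at B3LYP-D3(BJ)/def2-SVP in the gas phase. The molecules show a reaction energy that comes to -64.0 kcal/mol between the separate, relaxed molecules of the two sides, in electronic energy at ωB97M-V/def2-TZVP//B3LYP-D3(BJ)/def2-SVP in the gas phase. The blind forecast of -46.0 kcal/mol for the reaction energy in electronic energy between the separate, relaxed molecules of the two sides at ωB97M-V/def2-TZVP//B3LYP-D3(BJ)/def2-SVP in the gas phase came out 18.0 kcal/mol too high.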